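Which groups sit on the reacting atoms in `COc1cccc([C-:5]([CH:4]=[CH2:3])[N+:6]#[C:1]C)c1>>COc1cccc([C:5]2=[CH:4][CH2:3][C:1](C)=[N:6]2)c1`? As drawn, from left to right, this step is a 1,5-electrocyclisation of a C-vinyl nitrile ylide.

C1 carries a methyl group, and C3 is a methylene end with two hydrogens. C4, next to C3, carries one hydrogen. C5 carries an aryl ring with a methoxy group meta to C5.

What is the molecule on each side? The reactant `[CH2:3]=[CH:4][C-:5]([N+:6]#[C:1]C)c1cccc(OC)c1` is an open chain, neutral overall, with a formal negative charge on C5 and a formal positive charge on N6. C3 and C1 are the two ends of that chain. The product `COc1cccc(C2=CCC(C)=N2)c1` is a neutral molecule with a five-membered ring that contains one nitrogen atom and carries the aryl group and the methyl group as substituents.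

Which bond is new? C1-C3 forms, and it joins the two ends of the chain into the ring. It is the one new bond of the drawing, and no bond breaks outright.

What becomes of the multiple bonds? C4-C3 drops to a single bond. C5-C4 rises to a double bond. C1-N6, drawn triple in the reactant, is drawn double in the product.

Where are the formal charges on the product side? Both are gone from C5 and N6.

The level is B3LYP-D3(BJ)/def2-SVP in the gas phase, for geometries and harmonic frequencies too; each reaction energy is the difference between the reactant and the product, each at its lowest located minimum: what the product side has, less what the reactant side has; throughout this class one molecule becomes another.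

This step's reaction energy: -43.5 kcal/mol in electronic energy, -41.5 kcal/mol with zero-point energy; the correction is +2.0 kcal/mol.

Zero-point energy is what vibrations hold even at absolute zero; as many molecules leave as entered, and what changes is how stiff the vibrations are.

Whatever the class, over 14,077 computed steps in which one molecule becomes another, the largest with 26 non-hydrogen atoms, the median correction is 0.0 kcal/mol, four in five from -0.9 kcal/mol to +1.8 kcal/mol; for any such step of a class not counted here the electronic reaction energy stands as the estimate; margin 1.8 kcal/mol.

Counting this class alone, 99 steps give a median correction of +1.9 kcal/mol, four in five between +1.6 kcal/mol and +2.1 kcal/mol; the step told here stands inside that range.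

The finer rule puts the reaction energy with zero-point energy of a further step of the class at its electronic reaction energy plus 1.9 kcal/mol, margin 0.3 kcal/mol (how far that range reaches from its median); the two margins come from how far the corrections scatter; the error of the level itself is in neither.

On this step the coarser rule adds nothing: -43.5 kcal/mol against -41.5 kcal/mol computed, 2.0 kcal/mol apart, outside the coarser rule's margin of 1.8 kcal/mol.

The class's rule, worked likewise: -43.5 kcal/mol plus 1.9 kcal/mol gives -41.6 kcal/mol, 0.1 kcal/mol from the computed -41.5 kcal/mol, inside the class's margin of 0.3 kcal/mol; on this step the class's rule is the closer of the two. On the same geometries the more reliable ωB97M-V/def2-TZVP gives this step an electronic reaction energy of -52.5 kcal/mol.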